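Start at the reactant end of the path and trust only what the drawing shows. The step as drawn is `COC(=O)CC[C:3](C)=[O+:5][BH-:6](C)C>>COC(=O)CC[C@@H:3](C)[O:5][B:6](C)C`. As drawn, from left to right, this step is a hydride shift from boron to carbon in the Lewis adduct of a borane and a carbonyl compound.

Read the left side atom by atom. C3 carries a methyl group and a two-carbon chain that ends in the ester group, and it is double-bonded to O5. O5 carries a formal positive charge and is joined to B6. B6 carries a formal negative charge and holds two methyl groups, O5 and H6. On the right side, the former H6 stands on C3, C3 is singly bonded to O5, and B6 keeps its two methyl groups and O5, with no formal charge on either B6 or O5. C3 there holds four different groups: the former H6, O5, a methyl group and the chain. What must change can be counted from the two drawings: one bond forms, H6-C3, and one breaks, B6-H6. C3-O5 drops to a single bond. The ester group is drawn alike on both sides, and so are the methyl groups on B6.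

A drawing leaves energies and bond orders open, and any claim about them needs its terms stated. What follows is electronic energy at B3LYP-D3(BJ)/def2-SVP in the gas phase wherever nothing else is named, with each barrier counted from the minimum at the reactant end of the path. Charges are IAO charges and bond orders are Wiberg bond orders in the IAO basis.

Does the step have a barrier at all, and how high does it stand? The calculation finds a barrier in electronic energy above the minimum at the reactant end of the path at B3LYP-D3(BJ)/def2-SVP in the gas phase that comes to 9.4 kcal/mol. Right beside it stands a barrier in electronic energy above the minimum at the reactant end of the path at ωB97M-V/def2-TZVP//B3LYP-D3(BJ)/def2-SVP in the gas phase that comes to 7.1 kcal/mol.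

Where does the transition state lie? The transition state comes at 11% of the stretch of the path in which the bonds change. Judged by how far the bond changes have come at the transition state, 11% on average (under 40% early, over 60% late), the transition state is early; the per cent of the stretch says where it lies on the way, which is another measure. The path runs in one stage.

Now test the two bonds themselves. How long are H6-C3 and B6-H6 beyond the transition state? 23% into the stretch of the path in which the bonds change, the electronic energy at B3LYP-D3(BJ)/def2-SVP in the gas phase stands at 8.5 kcal/mol above the minimum at the reactant end of the path; H6-C3 is 1.77 Å long (bond order 0.18), B6-H6 is 1.29 Å long (0.69).

Keep the eye on H6, the atom that changes partners as drawn. What do H6-C3 and B6-H6 measure towards the close of the stretch? 97% into that stretch the energy stands at -22.4 kcal/mol; H6-C3 is 1.12 Å long (bond order 0.86), B6-H6 is 1.96 Å long (0.04).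

The point at 97% of that stretch is not the path's end: its energy stands 20.7 kcal/mol above the minimum at the product end of the path. The step has a reaction energy in electronic energy between the minima at the two ends of the path at B3LYP-D3(BJ)/def2-SVP in the gas phase that comes to -43.1 kcal/mol.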